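`C[C@:3](C(F)(F)F)([CH2:1][CH:7]=[CH2:4])[CH:6]=[CH2:8]`

Notes to self on this rearrangement. C4-C8 forms and C1-C3 breaks. That is the whole bookkeeping of sigma bonds, and the rest is the double bonds moving round. The starting material is `C[C@:3](C(F)(F)F)([CH2:1][CH:7]=[CH2:4])[CH:6]=[CH2:8]`. C3 is the quaternary carbon: it carries a methyl group, the trifluoromethyl group, the vinyl arm C6 and C8, and the allyl arm that runs C1, C7, C4. The two terminal methylene carbons, C4 and C8, are the ones that get joined. In the drawn structures C3-C6 rises to a double bond while C6-C8 drops to a single bond. On the allyl side C7-C1 rises to a double bond while C4-C7 drops to a single bond. The product is `C/[C:3](C(F)(F)F)=[CH:6]\[CH2:8][CH2:4][CH:7]=[CH2:1]`, where C3 has become an alkene carbon that keeps its methyl and trifluoromethyl groups, and the stereocentre at C3 is gone.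

At the saddle point the reacting atoms C1, C3, C6, C8, C4 and C7 form a ring of six atoms, and its shape is a boat.

Open questions for later use. How high is the barrier for this step? How does the reaction energy come out for two isomers that both hold two alkenes? How far does each number depend on the level chosen for the energy?

Convention before any energy: the level is B3LYP-D3(BJ)/def2-SVP in the gas phase and the energies are given in electronic energy, unless something else is named; a barrier is counted from the reactant at its lowest located minimum.

For the geometry's own level the calculation finds a 38.5 kcal/mol barrier in electronic energy above the reactant at its lowest located minimum at B3LYP-D3(BJ)/def2-SVP in the gas phase. Across the step it comes with a reaction energy of -1.4 kcal/mol in electronic energy between the separate, relaxed molecules of the two sides at B3LYP-D3(BJ)/def2-SVP in the gas phase.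

Now the other levels, one by one, as single points. The next level on my page is B3LYP/def2-SVP, and I get a 40.6 kcal/mol barrier in electronic energy above the reactant at its lowest located minimum at B3LYP/def2-SVP//B3LYP-D3(BJ)/def2-SVP in the gas phase. As a shift, going from B3LYP-D3(BJ)/def2-SVP to B3LYP/def2-SVP//B3LYP-D3(BJ)/def2-SVP, in electronic energy in the gas phase, raises the barrier, counted from the reactant at its lowest located minimum, by 2.1 kcal/mol. The two sides are then separated by a reaction energy of -4.1 kcal/mol in electronic energy between the separate, relaxed molecules of the two sides at B3LYP/def2-SVP//B3LYP-D3(BJ)/def2-SVP in the gas phase.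

Next, the basis set is changed, and the result is a 37.4 kcal/mol barrier in electronic energy above the reactant at its lowest located minimum at B3LYP-D3(BJ)/def2-TZVP//B3LYP-D3(BJ)/def2-SVP in the gas phase. Here going from B3LYP-D3(BJ)/def2-SVP to B3LYP-D3(BJ)/def2-TZVP//B3LYP-D3(BJ)/def2-SVP, in electronic energy in the gas phase, lowers the barrier, counted from the reactant at its lowest located minimum, by 1.1 kcal/mol. The companion value is a reaction energy of -2.5 kcal/mol in electronic energy between the separate, relaxed molecules of the two sides at B3LYP-D3(BJ)/def2-TZVP//B3LYP-D3(BJ)/def2-SVP in the gas phase.

Then come the single points at PBE0-D3(BJ)/def2-SVP, which yield a 41.9 kcal/mol barrier in electronic energy above the reactant at its lowest located minimum at PBE0-D3(BJ)/def2-SVP//B3LYP-D3(BJ)/def2-SVP in the gas phase. Against the starting level, going from B3LYP-D3(BJ)/def2-SVP to PBE0-D3(BJ)/def2-SVP//B3LYP-D3(BJ)/def2-SVP, in electronic energy in the gas phase, raises the barrier, counted from the reactant at its lowest located minimum, by 3.4 kcal/mol. For the two isomers this level has a reaction energy of -1.7 kcal/mol in electronic energy between the separate, relaxed molecules of the two sides at PBE0-D3(BJ)/def2-SVP//B3LYP-D3(BJ)/def2-SVP in the gas phase.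

The remaining entry is M06-2X/6-311+G(d,p), with a 44.8 kcal/mol barrier in electronic energy above the reactant at its lowest located minimum at M06-2X/6-311+G(d,p)//B3LYP-D3(BJ)/def2-SVP in the gas phase. For this one, going from B3LYP-D3(BJ)/def2-SVP to M06-2X/6-311+G(d,p)//B3LYP-D3(BJ)/def2-SVP, in electronic energy in the gas phase, raises the barrier, counted from the reactant at its lowest located minimum, by 6.3 kcal/mol. Its value for the step as a whole is a reaction energy of 0.7 kcal/mol in electronic energy between the separate, relaxed molecules of the two sides at M06-2X/6-311+G(d,p)//B3LYP-D3(BJ)/def2-SVP in the gas phase.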